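`CN(C)C(=O)[CH:1]=[N+:6]=[N-:7].CCO[C:5]#[CH:2]>>CCO[C:5]1=[CH:2][C@@H:1](C(=O)N(C)C)[N:6]=[N:7]1`

`[CH2:1]=[N+:6]=[N-:7].CCO[C:5]#[CH:2]>>CCO[C:5]1=[CH:2][CH2:1][N:6]=[N:7]1`

The two reactions drawn here belong to one class: read from left to right, each is a 1,3-dipolar cycloaddition of a diazo compound to an alkyne.

The single change between the two structures lies on C1, the diazo carbon: the dimethylcarbamoyl member bears a dimethylcarbamoyl group there, bonded through its carbonyl carbon, and the hydrogen member bears a hydrogen atom in that position. In each diazo compound, C1, N6 and N7 form a chain of three atoms, with a formal positive charge on N6 and a formal negative charge on N7. The alkyne is the same molecule in both reactions: ethoxyacetylene, with a triple bond between C2 and C5, the ethoxy group on C5 and a hydrogen atom on C2. Two bonds form in each reaction, C1-C2 and N7-C5, and none breaks as drawn. C1-N6 drops to a single bond, and C2-C5 drops to a double bond. C1 is itself an atom of the new bond C1-C2, so the changed group stands directly on a reacting atom. Each product is a five-membered ring of C1, C2, C5, N7 and N6, with the ethoxy group on C5. In the product of the dimethylcarbamoyl member, C1 is a stereocentre bearing the group and one hydrogen atom; in that of the hydrogen member, C1 is a methylene carbon.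

Gaps of 1.0 kcal/mol or less are left uncalled; for either member a barrier is the height above the separated molecules; the geometries come from the gas phase for both media; the kind of energy and the level stay the same throughout: electronic energy, at B3LYP-D3(BJ)/def2-SVP.

In the gas phase one finds a barrier of 16.5 kcal/mol for the dimethylcarbamoyl member and of 14.0 kcal/mol for the hydrogen member; between the two lies a gap of 2.5 kcal/mol, the hydrogen member being the lower.

In a conductor-like polarizable continuum model of toluene the barrier is 17.9 kcal/mol for the dimethylcarbamoyl member and 14.8 kcal/mol for the hydrogen member, a gap of 3.1 kcal/mol with the hydrogen member as the lower.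

The dimethylcarbamoyl member's barrier moves by +1.4 kcal/mol from the gas phase to the conductor-like model of toluene, the hydrogen member's by +0.8 kcal/mol; with its sign, as the hydrogen member's barrier less the dimethylcarbamoyl member's, the gap reads -2.5 kcal/mol and then -3.1 kcal/mol: a move of 0.6 kcal/mol.

For the 326 pairs counted in this class, which 312 reactions make up, the sizes of the moves have these medians: 0.9 kcal/mol for a barrier, 0.3 kcal/mol for a gap; for eight of ten gaps the move is 0.7 kcal/mol or less; 225 of the pairs have a gap that is called in the gas phase: in the conductor-like model of toluene the order is kept in 211 of these, turned round in none and too close to call in 14; the count holds this pair too.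

If a further pair of this class is in question, the gap in the gas phase stands for the gap in the conductor-like model of toluene, give or take 0.7 kcal/mol in eight cases of ten; a barrier by itself moves by 0.9 kcal/mol in the median, at least twice as far as a gap (0.3 kcal/mol); what is counted is how the change of medium carries through a pair, not the error of the continuum model.

Here the gap moves by 0.6 kcal/mol and so lies within the 0.7 kcal/mol that eight of ten keep; the order of the two holds, with the hydrogen member the lower in the gas phase as in the conductor-like model of toluene.

How often such an estimate holds was counted on some computed cases of the class; for further cases it may hold less often.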